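Which bonds have to be made and broken in `O=[C:9]=[N:1][CH:4](O)[NH2:6]>>O=[C:9](/[N:1]=[CH:4]/O)[NH2:6]`? In this step, as in every member of its class, a carbon-nitrogen bond forms, a carbon-nitrogen bond breaks, a carbon-nitrogen single bond becomes a double bond and a carbon-nitrogen double bond becomes a single bond; the members are steps that start from one molecule, all from a public data set and recomputed here. The class takes in which changing bonds share an atom and leaves out all else in a structure; in size the members go up to 10 non-hydrogen atoms. The reactant is a single open-chain molecule with six non-hydrogen atoms. Its saturated carbon C4 carries four substituents: a hydroxyl group, the amino nitrogen N6, one hydrogen and N1. N1 belongs to an isocyanate group, in which N1 is doubly bonded to C9 and C9 is doubly bonded to the terminal oxygen. The amino nitrogen N6 bears two hydrogens and has C4 as its one non-hydrogen neighbour. N6 and C9 stand apart in the reactant, linked through C4 and N1. The amino group passes from C4 to C9: N6-C9 forms and C4-N6 breaks. N1-C9 drops to a single bond and C4-N1 rises to a double bond. At the saddle point, N1, C4, N6 and C9 form a ring of four atoms. In the product, C9 bears the amino group, the carbonyl oxygen and N1, and C4 bears the hydroxyl group, one hydrogen and N1; as drawn, C9 and the hydroxyl oxygen lie on opposite sides of the new double bond. Counted from the minimum at the reactant end of the path: electronic energies, gas phase, geometries from B3LYP-D3(BJ)/def2-SVP throughout. From M06-2X/def2-TZVP to ωB97M-V/def2-TZVP this step's barrier goes from 36.0 kcal/mol to 33.9 kcal/mol: by -2.1 kcal/mol. Over 116 steps of the class, computed alike, that change has a median of -1.6 kcal/mol; its middle eight tenths run from -2.4 kcal/mol to -0.6 kcal/mol: this step lies inside that span. The rule to carry over to a next step of this class computed alike: barrier at M06-2X/def2-TZVP plus the class's median gives the barrier at ωB97M-V/def2-TZVP, within 1.0 kcal/mol for eight of ten or more of the steps counted. Taken as it is, this step's barrier at M06-2X/def2-TZVP misses the one at ωB97M-V/def2-TZVP by 2.1 kcal/mol; once the median is added the distance is 0.5 kcal/mol (the sum: 34.4 kcal/mol): within the allowance. The 116 steps counted include this step.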